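`c1cccc(c1-c1ccc(Cn2c(n[c:9]([Cl:3])c2CO)-c2ccccc2)cc1)C(O)=O.C[NH:4]C`

Cl3 sits on C9, and the ring neighbours of C9 are a nitrogen that bears no substituent and a carbon that bears a hydroxymethyl group, as the reaction shows: `c1cccc(c1-c1ccc(Cn2c(n[c:9]([Cl:3])c2CO)-c2ccccc2)cc1)C(O)=O.C[NH:4]C>>O=C(O)c1c(cccc1)-c1ccc(Cn2c(n[c:9](c2CO)[NH+:4](C)C)-c2ccccc2)cc1.[Cl-:3]`. The ring has five members, two of them nitrogen atoms. A phenyl group sits on the carbon between the two nitrogens, and the other nitrogen bears a methylene group linked to two joined benzene rings, the outer of which carries a carboxylic acid group. In the dimethylamine, N4 bears two methyl groups and one hydrogen.

What happens here is an attack of a neutral amine on a heteroaryl carbon that bears chlorine. Comparing the two sides of the drawing, one bond forms, C9-N4, and one breaks, C9-Cl3. In the product N4 keeps its hydrogen and both methyl groups, carries a formal positive charge, and stands on C9 in the position of Cl3, which appears as chloride. The hydroxymethyl and carboxylic acid groups are the same on both sides.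

How long are the two changing bonds at the transition state? How much bonding does each retain there? Which partner gives electrons, and how high is the barrier?

Reference lengths come from the two sides of the reaction. The substrate has C9-Cl3 of length 1.72 Å at the reactant end, and the product has a C9-N4 length of 1.45 Å at the end of the path. The saddle point has lengths of 1.84 Å for C9-N4 and 1.99 Å for C9-Cl3 at the saddle point. In what comes next, GFN2-xTB supplied the Wiberg bond orders and the charges. The same structure carries a bond order of 0.44 for C9-N4 in the transition state beside a bond order of 0.68 for C9-Cl3. Between the partners, the dimethylamine has given up charge at the saddle point, and the substrate has taken up charge at the saddle point.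

The remaining questions concern energy. Both energies and geometries come from a neural network potential, OrbMol v2. For the energies below, barriers start from the two partners' complex, as gas-phase free energy (1 atm, 298 K, low modes treated after Grimme), except where stated. The step has a barrier that comes to 40.2 kcal/mol. Across the whole step, the calculation gives a reaction energy of -17.9 kcal/mol between the two end minima, where the products lie together as an ion pair. One initial conformer stands behind the barrier. The potential aims to copy ωB97M-V/def2-TZVPD. A correction fitted to DFT on related steps lowered the energy of the saddle point by three tenths of a kcal/mol.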